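Start with what the forecaster could see, and what not. It saw the two drawn structures, the list of bonds that change, and the method to be used. It saw no energy, no length, no bond order. You are in the same position for a moment, so look at the reactant `C=[C:3]([C:1](C)=O)/[C:8](N)=[CH:4]\C` and the product `C=[C:3]=[C:8](N)[CH:4](C)[C:1](C)=O`.

What can you read off the drawings? C1 is the carbonyl carbon of an acetyl group, and it sits on C3, which also carries a terminal methylene group. C3 is joined to C8, the carbon with the amino group, and C8 is double-bonded to C4, which bears a methyl group. In the product the acetyl group sits on C4. So C1-C4 forms and C1-C3 breaks. C8-C3 rises to a double bond, and C8-C4 drops to a single bond. The reacting atoms C1, C3, C8 and C4 close a ring of four atoms at the transition state.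

How did the forecaster get from there to its guesses? The forecaster pictured C4 as the nucleophilic end of an enamine attacking the electrophilic acyl carbon C1. It reasoned that this polar help should bring the barrier below that of a plain alkyl shift. It also expected a cost for cutting one carbon-carbon bond while the other would be only partly made in a four-centre geometry. The forecaster judged the product, an allene with an isolated ketone, to be the poorer arrangement. It therefore expected the transition state to lie toward the product side. From that the forecaster inferred that both bonds to C1 should be well stretched, and that the forming one should be the shorter of the two.

Now to the calculation, and geometry comes before energy. Where does the migrating carbon stand at the saddle point? The optimised structure has C1-C4 at 1.76 Å at the transition state, against C1-C4 at 1.53 Å at the product end of the path. On the new bond: the blind forecast of 2.10 Å for C1-C4 at the transition state came out 0.34 Å too long. Turn to the bond that C1 gives up. The reactant begins with C1-C3 at 1.51 Å at the reactant end of the path, and the saddle point shows C1-C3 at 1.73 Å at the transition state. The forecast of 2.30 Å for C1-C3 came out 0.57 Å too long.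

How far have the two bonds come in electronic terms? One convention is needed here: bond orders are Wiberg bond orders in the IAO basis and charges are IAO charges, at B3LYP-D3(BJ)/def2-SVP. By that measure C1-C4 stands at 71% of its change in bond order at the transition state, while C1-C3 stands at 33% of its change in bond order. For the pair, the two forming and breaking bonds have made 52% of their change in bond order on average. As to the place of the saddle point on the path, the blind forecast that the transition state would be late does not hold: the transition state is central.

And how high is the climb? You need the convention for energies once: the level is ωB97M-V/def2-TZVP//B3LYP-D3(BJ)/def2-SVP in the gas phase and the energies are given in electronic energy, unless something else is named; a barrier is counted from the minimum at the reactant end of the path. For this acetyl shift the calculation finds a barrier of 59.5 kcal/mol in electronic energy above the minimum at the reactant end of the path at ωB97M-V/def2-TZVP//B3LYP-D3(BJ)/def2-SVP in the gas phase. Set against that number, the blind forecast of 30.0 kcal/mol for the barrier in electronic energy above the minimum at the reactant end of the path at ωB97M-V/def2-TZVP//B3LYP-D3(BJ)/def2-SVP in the gas phase came out 29.5 kcal/mol too low.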